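At the transition state of this step, which alkyne carbon sits closer to its azide nitrogen, the terminal one or the inner one?

The drawing, with labels on the reacting atoms: `c1ccc(cc1NC(=O)C)OCCOc1cccc2[C@@H](CCc21)NC[C:4]#[CH:2].[N+:7](=[N:8]Cc1ccc(F)cc1)=[N-:1]>>[C@H]1(NC[c:4]2[cH:2][n:8]([n:7][n:1]2)Cc2ccc(F)cc2)c2c(CC1)c(OCCOc1cccc(NC(=O)C)c1)ccc2`

The drawing shows a cycloaddition of an azide to a terminal alkyne that gives the 1,4-triazole.

Reading off the labels. C2 is the terminal alkyne carbon and carries only its hydrogen. C4 is the inner alkyne carbon and carries a methylene group, which is bonded to a secondary amine nitrogen. That nitrogen is bonded to a carbon of a five-membered ring fused to a benzene ring, and an ether chain joins this benzene ring to a second one bearing an amide group. On the azide, N8 carries the fluorobenzyl group, N7 is the central nitrogen with the formal plus charge, and N1 is the terminal nitrogen with the formal minus charge.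

C2-N8 forms and C4-N1 forms, so a ring closes over the two alkyne carbons and the three azide nitrogens. The reactants have a triple bond between C2 and C4 and double bonds at N8-N7 and N7-N1, and all of these atoms are ring atoms in the product.

Open questions for the transition state. How long are the new contacts? How much bond do they carry, and what do the alkyne and azide bonds look like there? Which partner gives up charge? After that, what is the barrier, and where does the step finish? Behind both energies and geometries stands the neural network potential OrbMol v2. The potential stands in for ωB97M-V/def2-TZVPD. A small network trained on like steps at the potential's target DFT level corrected geometries and energies alike.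

Distances come in here. In the calculation, C2-N8 at the transition state, 2.13 Å, is shorter than C4-N1, 2.17 Å. For scale, the computed structures have a C2-N8 distance of 1.35 Å at the product end of the path and a C4-N1 distance of 1.36 Å at the product end.

Now the bonding. GFN2-xTB gave both the charges and the Wiberg bond orders. The new contacts carry a C2-N8 bond order of 0.25 at the saddle point and a C4-N1 bond order of 0.26. The alkyne link shows a C2-C4 bond order of 2.59. Across the azide, the computed values are an N8-N7 bond order of 1.46 and an N7-N1 bond order of 2.08.

And the charge? The substrate has given up electron density at the transition state, and the fluorobenzyl azide has taken up electron density at the saddle point.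

Energies last. Gas-phase electronic energy is meant, counted from the separated molecules. So how high is it? The computation shows an activation barrier of 15.7 kcal/mol. For the whole step, the computed figure is an energy change of -78.6 kcal/mol between the separated, relaxed molecules of both sides. The path was followed from one initial conformer.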